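A: The forecaster could see the structures, the bonds that change, the level, the medium and what was asked, and it could see no number of the calculation.

B: Then draw what it saw.

A: `c1ccc(cc1)C#C[C@]1(O)CCCC[C@@H]1[N:2](Cc1occc1)CCC[CH2:1][Br:9]>>C1CC[N+:2]([CH2:1]1)(Cc1ccco1)[C@H]1CCCC[C@@]1(O)C#Cc1ccccc1.[Br-:9]`

B: Read it for me.

A: In the reactant N2 carries the bromobutyl chain, a furylmethyl group and a carbon of the cyclohexane ring. The neighbouring ring carbon bears a hydroxyl group and a phenylethynyl group. C1 is the terminal carbon of the chain, bonded to Br9. N2-C1 forms and C1-Br9 breaks. The product has a positive charge on N2, with bromide as a separate ion. Its new ring has five atoms.

A: The step is a displacement of bromide by an amine of the same chain, which closes a ring.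

B: What did the forecaster make of it?

A: It reasoned that turning a neutral molecule into a separated cation and anion should be costly. The forecaster thought that a short chain would lose few rotations on closing. It judged that the amine should be fairly nucleophilic and that bromide should be a good leaving group. The forecaster reasoned that the groups on N2 and the short tether would add to the cost.

B: And the geometry?

A: The forecaster pictured a long C1-Br9 bond at the transition state, and it pictured the forming N2-C1 bond as longer than in the product but well developed. It concluded that these effects would give one barrier height, with one length for each changing bond.

B: Now the calculation.

A: Both energies and geometries are those of OrbMol v2, a neural network potential. Gas-phase free energy (1 atm, 298 K, low modes after Grimme) is meant, counted from the minimum at the start of the path, unless said otherwise.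

B: How high is the step?

A: The reactant faces a 32.4 kcal/mol barrier. The blind forecast of 23.0 kcal/mol for the barrier lies 9.4 kcal/mol under the calculated value. A single starting conformer stands behind the barrier.

B: And the balance between reactant and product?

A: This step has a reaction energy of 13.8 kcal/mol, between the path's two minima, the products staying together as an ion pair.

B: What do the two bonds look like at the transition state?

A: Bond orders are of Wiberg's kind, computed with GFN2-xTB. The saddle point carries an N2-C1 bond order of 0.37 at the saddle and a C1-Br9 bond order of 0.51.

B: Take N2-C1 in ångströms.

A: The computation shows N2-C1 measuring 1.52 Å at the path's product end and an N2-C1 distance of 1.99 Å at the saddle point. The guess of 2.03 Å for N2-C1 is 0.04 Å longer than the calculated value.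

B: And C1-Br9?

A: The optimised structures have C1-Br9 measuring 1.96 Å at the start of the path and a C1-Br9 distance of 2.54 Å at the transition state. The guess of 2.60 Å for C1-Br9 is 0.06 Å longer than the calculated value. The potential was fitted to ωB97M-V in def2-TZVPD. The reaction energy is uphill only because nothing solvates the ions in the gas phase: in a polar solvent such a ring closure runs downhill, to the ammonium salt.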